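`C/[C:1](N)=[CH:9]\C[C:3](=O)[CH:8](C)C`

Which bonds have to be made and broken among C1, C3, C8 and C9 in `C/[C:1](N)=[CH:9]\C[C:3](=O)[CH:8](C)C>>C[C:1](N)([CH:9]1C[C:3]1=O)[CH:8](C)C`?

Two carbon-carbon bonds form, a carbon-carbon bond breaks and a carbon-carbon double bond becomes a single bond: this step and the other members of its class, steps that start from one molecule, taken from a public data set and computed anew, share this pattern of bonds. In the steps of one class the same bonds change and the same ones share an atom; the members have at most 10 non-hydrogen atoms.

What does the reactant hold at these four atoms? It is an open-chain alkene with an amino group on one alkene carbon and a ketone in the same chain. C1 carries a methyl group and the amino group and is double-bonded to C9. C9 carries one hydrogen and a methylene carbon, and that methylene carbon is bonded to C3. C3 is the carbonyl carbon of the ketone, double-bonded to oxygen, and it carries C8. C8 is the branching carbon of an isopropyl group, with one hydrogen and two methyl groups on it.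

What happens at these atoms? C8-C3 breaks, and C8-C1 forms in the same step, which puts the isopropyl group on C1. C3-C9 forms, joining the carbonyl carbon to the alkene carbon that bears the hydrogen. C1-C9 drops to a single bond. At the saddle point the reacting atoms C1, C9, C3 and C8 stand in a ring of four atoms.

What is new in the product? C3, C9 and the methylene carbon make a three-membered ring, a cyclopropanone with its oxygen on C3. C1 now bears the methyl group, the amino group, the isopropyl group and the ring carbon C9.

In this class one molecule passes through the saddle point; its barriers here are measured from the minimum at the reactant end of the path, at B3LYP-D3(BJ)/def2-SVP, gas phase, on that level's own geometries and harmonic frequencies. Zero-point energy is what a molecule's vibrations keep at absolute zero; a barrier takes in its change from starting point to saddle point. -2.3 kcal/mol: that is the correction of this step, whose barrier is 91.6 kcal/mol in electronic energy and 89.3 kcal/mol with zero-point energy. -2.0 kcal/mol is the median correction over 257 of the class's steps, and -3.1 kcal/mol to -1.3 kcal/mol holds four in five of them; the step told here lies inside that range. An estimate for a further step of the class: its electronic barrier with 2.0 kcal/mol taken off, give or take 1.1 kcal/mol; at least four counted steps in five bear that out. What the median correction gives here, 89.6 kcal/mol, misses the computed 89.3 kcal/mol by 0.3 kcal/mol: inside the margin.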